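The forecaster could see the two drawn reactants, the product, the list of bonds that change and the exo arrangement asked for; no energy, no length and no charge from the calculation was before it. The whole step is `C[Si](C)(C)[C:6]([CH:5]=[CH2:3])=[CH2:9].O=[N+]([O-])[CH:8]=[CH2:1]>>C[Si](C)(C)[C:6]1=[CH:5][CH2:3][C@@H:8]([N+](=O)[O-])[CH2:1][CH2:9]1`. To fix the names, partner A is `[CH2:3]=[CH:5][C:6](=[CH2:9])[Si](C)(C)C`, which bears C3, C5, C6 and C9, and partner B is `[CH2:1]=[CH:8][N+](=O)[O-]`, which bears C1 and C8. In partner A the trimethylsilyl group stands on C6, and the four labelled carbons run C3, C5, C6, C9, with C3 and C9 as the methylene ends. In partner B the nitro group stands on C8, and C1 is the methylene end. The product is a ring of six atoms in which C3 is joined to C8 and C9 to C1. Two bonds form, C3-C8 and C9-C1. As drawn, C3-C5 drops to a single bond, C6-C9 drops to a single bond, C8-C1 drops to a single bond, and C5-C6 rises to a double bond.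

From these structures the forecaster reasoned toward the shape of the saddle point by asking which ends suit each other. The forecaster thought that the nitro group would pull electrons out of its alkene and that C1 would be the electrophilic end. The forecaster judged the silyl group on C6 to be a mild donor that would put electron density and orbital weight on C9 rather than on C3. The forecaster concluded that C9 and C1 would be the best pairing, so C9-C1 was expected to be the closer contact at the saddle point. C3-C8 was expected to be the longer of the two contacts, in a transition state still passed in one act. For the barrier, the forecaster argued that the exo arrangement would give up some stabilisation but that the nitro group should keep the climb within reach. The forecaster reasoned that neither new bond would have come a long way and that the diene would keep its conjugation, so the saddle point should lie early.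

The optimised saddle point closes a ring of six reacting atoms, and its geometry is the place to begin. On the side of the nitro-bearing carbon the calculation finds C3-C8 at 2.46 Å at the transition state, against C3-C8 at 1.55 Å at the product end of the path. On this contact, the blind forecast of 2.65 Å for C3-C8 at the transition state was 0.19 Å too long. Between the two methylene ends the structure has C9-C1 at 2.11 Å, which becomes C9-C1 at 1.54 Å at the product end of the path. The blind forecast of 2.15 Å for C9-C1 at the transition state was 0.04 Å too long, which counts as a hit.

Lengths tell how close the atoms are; how much bonding has developed is a separate question, and it needs a definition: by bond order is meant the Wiberg bond order in the IAO basis, by charge the IAO charge, at B3LYP-D3(BJ)/def2-SVP. Among the bonds of the two partners that change their order, the saddle point shows a bond order of 1.61 for C3-C5 at the transition state, a bond order of 1.46 for C6-C9 and a bond order of 1.48 for C8-C1. The bond in the middle of partner A carries a bond order of 1.31 for C5-C6. For the new bonds, C3-C8 stands at 25% of its change in bond order, and C9-C1 stands at 42% of its change in bond order. Over both of them, the two forming bonds have made 33% of their change in bond order on average. Regarding the position of the saddle point on the path, the blind forecast that the transition state would be early holds: the saddle point is early.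

Electrons also pass between the molecules: partner A has given up 0.15 e of charge at the transition state, and partner B has taken up 0.15 e of charge at the transition state. The frontier orbitals give the direction a background, as the gap from the HOMO of partner A to the LUMO of partner B at B3LYP-D3(BJ)/def2-SVP, 3.8 eV, is smaller than the gap from the HOMO of partner B to the LUMO of partner A at B3LYP-D3(BJ)/def2-SVP, 7.4 eV.

The energies remain, and their convention comes before them: the level is ωB97M-V/def2-TZVP//B3LYP-D3(BJ)/def2-SVP in the gas phase and the energies are given in electronic energy, unless something else is named; a barrier is counted from the separated molecules. The path computed for this step runs through the exo saddle point, though the endo one is lower in energy. The product side is reached with a reaction energy of -53.0 kcal/mol in electronic energy between the separate, relaxed molecules of the two sides at ωB97M-V/def2-TZVP//B3LYP-D3(BJ)/def2-SVP in the gas phase. The cost of bringing both molecules into the shape of the saddle point can be split, and the 16.0 kcal/mol of electronic energy to distort partner A, the 9.5 kcal/mol of electronic energy to distort partner B and the electronic interaction energy of -18.6 kcal/mol between them add up to the barrier of 6.9 kcal/mol in electronic energy above the separated molecules at B3LYP-D3(BJ)/def2-SVP in the gas phase. With other functionals on the same geometry the computed values include a barrier in electronic energy above the separated molecules at PBE0-D3(BJ)/def2-TZVP//B3LYP-D3(BJ)/def2-SVP in the gas phase that comes to 7.6 kcal/mol. A range-separated functional gives a barrier in electronic energy above the separated molecules at ωB97X-D/def2-TZVP//B3LYP-D3(BJ)/def2-SVP in the gas phase that comes to 14.5 kcal/mol. The reference value of this text is a barrier in electronic energy above the separated molecules at ωB97M-V/def2-TZVP//B3LYP-D3(BJ)/def2-SVP in the gas phase that comes to 14.3 kcal/mol. The blind forecast of 14.0 kcal/mol for the barrier in electronic energy above the separated molecules at ωB97M-V/def2-TZVP//B3LYP-D3(BJ)/def2-SVP in the gas phase was 0.3 kcal/mol too low, which counts as a hit.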